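Start with what you can read off the drawing: `[N-:9]=[N+:7]=[O:8].O=C(C(F)(F)F)[C:1]1=[CH:5]CCC1>>O=C(C(F)(F)F)[C@@:1]12CCC[C@@H:5]1[N:9]=[N:7][O:8]2`. C1 carries the trifluoroacetyl group and belongs to a five-membered ring, while C5, the other alkene carbon, carries one hydrogen. In the three-atom molecule, N9 and O8 are the two ends, with N7 between them. Which bonds must form? O8-C1 closes on the substituted carbon and N9-C5 forms on its neighbour, and a new ring of five atoms appears: C1, C5, N9, N7 and O8. C1-C5 drops to a single bond, and so does O8-N7.

As drawn, from left to right, this step is a 1,3-dipolar cycloaddition of nitrous oxide to an alkene.

What barrier should you look for? The forecaster reasoned that nitrous oxide would behave as a weak, unreactive dipole. It reasoned that bending this molecule would cost much energy before new bonding repaid it. The forecaster argued that the trifluoroacetyl group on C1 would ease that cost. For the overall energy, the forecaster reasoned that two new sigma bonds would replace two pi bonds. It thought that the weakly bonded product ring would give back part of that gain. It concluded that the product would lie below the reactants.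

Now to the calculation. Here the level is ωB97M-V/def2-TZVP//B3LYP-D3(BJ)/def2-SVP in the gas phase, energies are told in electronic energy and a barrier is measured from the separated molecules, save where something else is named. For this saddle point the calculation finds a barrier that comes to 29.1 kcal/mol in electronic energy above the separated molecules at ωB97M-V/def2-TZVP//B3LYP-D3(BJ)/def2-SVP in the gas phase. On the height of this climb, the blind forecast of 27.0 kcal/mol for the barrier in electronic energy above the separated molecules at ωB97M-V/def2-TZVP//B3LYP-D3(BJ)/def2-SVP in the gas phase proved 2.1 kcal/mol too low.

What happens when you change the kind of energy? With zero-point energy you reach a barrier that comes to 30.0 kcal/mol in electronic energy with zero-point energy above the separated molecules at ωB97M-V/def2-TZVP//B3LYP-D3(BJ)/def2-SVP in the gas phase. Enthalpy comes next, with a barrier that comes to 29.2 kcal/mol in enthalpy above the separated molecules at ωB97M-V/def2-TZVP//B3LYP-D3(BJ)/def2-SVP in the gas phase. Free energy brings you to a barrier that comes to 41.7 kcal/mol in free energy (harmonic, 1 atm) above the separated molecules at ωB97M-V/def2-TZVP//B3LYP-D3(BJ)/def2-SVP in the gas phase. Treat the low modes after Grimme and you arrive at a barrier that comes to 41.8 kcal/mol in free energy (low modes after Grimme, 1 atm) above the separated molecules at ωB97M-V/def2-TZVP//B3LYP-D3(BJ)/def2-SVP in the gas phase.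

A standard state is the reference concentration or pressure to which a free energy refers, and for dissolved molecules it is a fixed molar concentration. Switch the harmonic free energy to that state and you read a barrier that comes to 39.8 kcal/mol in free energy (harmonic, 1 M) above the separated molecules at ωB97M-V/def2-TZVP//B3LYP-D3(BJ)/def2-SVP in the gas phase. The Grimme treatment in the same state gives a barrier that comes to 39.9 kcal/mol in free energy (low modes after Grimme, 1 M) above the separated molecules at ωB97M-V/def2-TZVP//B3LYP-D3(BJ)/def2-SVP in the gas phase.

From where do you count? So far every barrier has started at the separated molecules. The two partners also form a complex, and from that minimum you get a barrier that comes to 31.0 kcal/mol in electronic energy above the complex of the two partners at ωB97M-V/def2-TZVP//B3LYP-D3(BJ)/def2-SVP in the gas phase. In free energy, the same zero offers a barrier that comes to 35.2 kcal/mol in free energy (harmonic, 1 atm) above the complex of the two partners at ωB97M-V/def2-TZVP//B3LYP-D3(BJ)/def2-SVP in the gas phase. Counted from the complex of the two partners the barrier in electronic energy at B3LYP-D3(BJ)/def2-SVP in the gas phase is 3.7 kcal/mol higher than counted from the separated molecules. The depth of the complex is no sharp number here: in a double-zeta basis close partners borrow each other's basis functions, and that lowers both the complex and the transition state by a few kcal/mol against the separated molecules.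

Where does the step lead? The step shows a reaction energy that comes to -10.7 kcal/mol in electronic energy between the separate, relaxed molecules of the two sides at ωB97M-V/def2-TZVP//B3LYP-D3(BJ)/def2-SVP in the gas phase. The path has a reaction energy that comes to -7.0 kcal/mol in electronic energy between the minima at the two ends of the path at ωB97M-V/def2-TZVP//B3LYP-D3(BJ)/def2-SVP in the gas phase. The same path shows a reaction energy that comes to -0.3 kcal/mol in electronic energy between the minima at the two ends of the path at B3LYP-D3(BJ)/def2-SVP in the gas phase. The blind forecast of -15.0 kcal/mol for the reaction energy in electronic energy between the separate, relaxed molecules of the two sides at ωB97M-V/def2-TZVP//B3LYP-D3(BJ)/def2-SVP in the gas phase proved 4.3 kcal/mol too low.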